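`[CH2:1]=[S+:4][O-:9].O=[N+]([O-])c1cccc([C:3]#[CH:6])c1`

Five atoms make up the ring in which the bonds of this step change: C1, S4, O9, C6 and C3. Three of them come from one partner and two from the other, and a discussion of the case has to begin with a careful reading of the drawing. The reaction as drawn is `[CH2:1]=[S+:4][O-:9].O=[N+]([O-])c1cccc([C:3]#[CH:6])c1>>O=[N+]([O-])c1cccc([C:3]2=[CH:6][O:9][S:4][CH2:1]2)c1`. As drawn, from left to right, this step is a 1,3-dipolar cycloaddition of a sulfine (a thiocarbonyl oxide) to an alkyne.

The sulfine `[CH2:1]=[S+:4][O-:9]` is a chain of three heavy atoms. C1, a methylene end, is joined by a double bond to S4, which carries the formal positive charge, and S4 is joined by a single bond to O9, which carries the formal negative charge. The alkyne `[CH:6]#[C:3]c1cccc([N+](=O)[O-])c1` contributes its two triple-bonded carbons. C3 bears the benzene ring, on which a nitro group stands meta to the alkyne, and C6 is the terminal carbon with its hydrogen. In the product `O=[N+]([O-])c1cccc([C:3]2=[CH:6][O:9][S:4][CH2:1]2)c1` the five atoms are closed into one ring, with S4 formally neutral and bonded to both O9 and C1.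

Two bonds form: C1-C3 joins the methylene end to the substituted alkyne carbon, and O9-C6 joins the oxygen to the terminal one. C1-S4 drops to a single bond. C3-C6 is drawn triple on the left and double on the right. The nitro-substituted benzene ring is drawn alike on both sides.

For the path, energies are given in electronic energy at B3LYP-D3(BJ)/def2-SVP in the gas phase, unless something else is named, and a barrier is counted from the complex of the two partners. Bond orders are Wiberg bond orders in the IAO basis and charges are IAO charges. Along the path the bonds change in one stage. The pairs of atoms to watch are C1 with C3 and O9 with C6. In the calculation, 1% into the stretch of the path in which the bonds change, the electronic energy at B3LYP-D3(BJ)/def2-SVP in the gas phase stands at 10.7 kcal/mol above the complex of the two partners; C1-C3 is 2.70 Å long (bond order 0.05), O9-C6 is 2.37 Å long (0.09).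

Where does the transition state lie? The transition state lies at 34% of the stretch of the path in which the bonds change. Judged by how far the bond changes have come, the transition state is early. At that place the atoms to look at are once more C1 and C3, and O9 and C6. Along the computed path, 34% into the stretch of the path in which the bonds change, the electronic energy at B3LYP-D3(BJ)/def2-SVP in the gas phase stands at 20.3 kcal/mol above the complex of the two partners; C1-C3 is 2.32 Å long (bond order 0.30), O9-C6 is 2.01 Å long (0.37). At 34% of that stretch the path is not yet at its end: the energy there lies 79.5 kcal/mol above the minimum at the product end of the path. The step as a whole has a reaction energy in electronic energy between the minima at the two ends of the path at B3LYP-D3(BJ)/def2-SVP in the gas phase that comes to -59.2 kcal/mol.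

How high is the climb to the transition state? It comes out as a 20.3 kcal/mol barrier in electronic energy above the complex of the two partners at B3LYP-D3(BJ)/def2-SVP in the gas phase. Beside it stands a 27.6 kcal/mol barrier in electronic energy above the complex of the two partners at ωB97M-V/def2-TZVP//B3LYP-D3(BJ)/def2-SVP in the gas phase. A basis as small as def2-SVP describes oxidised sulfur poorly. With the geometries unchanged, a better level, ωB97M-V/def2-TZVP, gives this step a reaction energy of -48.0 kcal/mol.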